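`CC(C)(N)[N:5]=[C:8]=O.[CH4:7]`

Bonds to make and break, by label: all of them lie among N5, C8, C7 and H7 in `CC(C)(N)[N:5]=[C:8]=O.[CH4:7]>>CC(C)(N)[NH:5][C:8](=O)[CH3:7]`. This step is classed by the bonds that change in it: a carbon-carbon bond forms, a hydrogen-nitrogen bond forms, a carbon-hydrogen bond breaks and a carbon-nitrogen double bond becomes a single bond; the other members are steps that start from two molecules, taken from a public data set and computed anew, that share this pattern. For the class it counts which bonds change and which of them share an atom, nothing else in the molecules; no member has more than 10 non-hydrogen atoms.

Start with the isocyanate. N5 has a single bond to a carbon carrying two methyl groups and an amino group, and a double bond to C8. C8 has just two neighbours as drawn: N5 and a doubly bonded oxygen. It bears no hydrogen. The other molecule is methane, with C7 as its carbon and H7 as the one named hydrogen among its four. Neither molecule carries a formal charge.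

Note for later: methane adds across N5-C8. C7-H7 breaks, C7-C8 forms, N5-H7 forms, and N5-C8 drops to a single bond. Both new bonds use the atoms of the broken one, C7 on the carbon end of N5-C8 and H7 on the nitrogen end. At the saddle point the reacting atoms C7, C8, N5 and H7 form a ring of four atoms.

The product is an amide. C8 now bears a methyl group, and N5 now bears a hydrogen.

Measured from the separated molecules, the two barriers share one level, B3LYP-D3(BJ)/def2-SVP, which also gave geometries and harmonic frequencies; each gas counts as ideal, 1 atm, 298.15 K; in this class two molecules meet at the saddle point. To reach a free energy of activation the electronic barrier is corrected for zero-point energy, for thermal enthalpy and, through minus the temperature times its change, for entropy. This step's barrier goes from 67.9 kcal/mol in electronic energy to 75.9 kcal/mol in free energy: by +8.0 kcal/mol. +10.8 kcal/mol is the entropy term by itself: where two molecules moved and turned freely, one unit does so at the saddle point, and the rest has become vibration. Among 75 steps of this class the correction runs from +7.4 kcal/mol to +11.2 kcal/mol in four cases of five, with +9.0 kcal/mol as its median; the step told here lies inside that range. A margin of 2.2 kcal/mol around the electronic barrier plus 9.0 kcal/mol took in at least four in five of these steps: keep it for a further step. Checked on this step itself: 76.9 kcal/mol from the rule, 75.9 kcal/mol from the calculation, a distance of 1.0 kcal/mol, inside the margin.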